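The forecaster thought first of a cycloaddition in which one molecule lends four atoms and the other lends two. To fix the names, partner A is `C=C[C:1](=[O:4])[CH:3]=[CH2:5]`, which bears C1, C3, O4 and C5, and partner B is `[CH:7]1=[CH:2]OCC1`, which bears C2 and C7. As drawn, partner A is a ketone whose carbonyl carbon C1 carries two vinyl groups, and only one of them, C3 with C5, takes part. Partner B is a five-membered cyclic ether with one double bond, and in it C2 is the carbon joined to the ring oxygen. The whole change is `C=C[C:1]([CH:3]=[CH2:5])=[O:4].C1C[CH:7]=[CH:2]O1>>C=C[C:1]1=[CH:3][CH2:5][C@H:2]2OCC[C@H:7]2[O:4]1`. Two bonds form, C5-C2 and O4-C7. The product `C=C[C:1]1=[CH:3][CH2:5][C@H:2]2OCC[C@H:7]2[O:4]1` has a new six-membered ring joined to the five-membered one along the bond from C2 to C7.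

The forecaster reasoned that the ketone should be the electron-poor side and that the cyclic ether should be the electron-rich one. It reasoned that the ring oxygen of the ether would push electron density onto C7. The forecaster judged that the pairing of the ends would put this carbon against O4 and that the polarities of the two molecules would therefore give bond formation no help. It concluded that both new bonds should stand at comparable stages of formation. From this the forecaster expected a barrier above that of the opposite pairing of the ends. In position along the path the saddle point was expected to be central. For the lengths, the forecaster argued that the new carbon-carbon bond should have the separation usual for two trigonal carbons at such a point. It reasoned that the new carbon-oxygen bond would be the shorter of the two because its final length should be shorter.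

Now to the geometry. In the calculation the path runs in one stage, the reacting atoms form a ring of six atoms at the saddle point, and the arrangement is endo. The optimised structure has C5-C2 at 2.06 Å at the transition state, against C5-C2 at 1.52 Å at the product end of the path. The blind forecast of 2.22 Å for C5-C2 at the transition state was 0.16 Å too long. The other contact of the saddle point is O4-C7 at 2.14 Å, and at the far side of the step stands O4-C7 at 1.43 Å at the product end of the path. On this second distance, the blind forecast of 2.05 Å for O4-C7 at the transition state was 0.09 Å too short, which counts as a hit. But the guess that the new carbon-oxygen bond would be the shorter of the two at the saddle point does not hold. The vibration that carries the system across the saddle point has a single imaginary frequency of 544i cm-1, and of the stretching of the two forming bonds in the imaginary mode, C5-C2 makes up 70%.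

A word on definitions is needed next: the bond orders are of Wiberg's kind, in the IAO basis and the charges are IAO charges, at B3LYP-D3(BJ)/def2-SVP. The electronic structure at the saddle point shows C5-C2 with a bond order of 0.43 at the transition state and O4-C7 with a bond order of 0.30. Within partner A the calculation finds C5-C3 with a bond order of 1.42 and C1-O4 with a bond order of 1.46, along with C3-C1 with a bond order of 1.31. In partner B the double bond appears as C2-C7 with a bond order of 1.39. Over the new bonds as a pair, the two forming bonds have made 38% of their change in bond order on average. As to where the saddle point lies on the path, the blind forecast that the transition state would be central does not hold: the transition state is early. Between the two molecules, partner B has given up 0.21 e of charge at the transition state.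

The energies come with a convention: unless something else is named, an energy here is an electronic energy at ωB97X-D/def2-SVP on geometries from B3LYP-D3(BJ)/def2-SVP in the gas phase, and a barrier is counted from the separated molecules. The step as a whole has a reaction energy of -36.8 kcal/mol in electronic energy between the separate, relaxed molecules of the two sides at ωB97X-D/def2-SVP//B3LYP-D3(BJ)/def2-SVP in the gas phase. The functional used for the geometry allows the climb to be taken apart: the 15.9 kcal/mol of electronic energy to distort partner A, the 11.6 kcal/mol of electronic energy to distort partner B and the electronic interaction energy of -10.5 kcal/mol between them add up to the barrier of 17.0 kcal/mol in electronic energy above the separated molecules at B3LYP-D3(BJ)/def2-SVP in the gas phase. The height that remains to be stated is a barrier in electronic energy above the separated molecules at ωB97X-D/def2-SVP//B3LYP-D3(BJ)/def2-SVP in the gas phase that comes to 22.2 kcal/mol. The blind forecast of 23.0 kcal/mol for the barrier in electronic energy above the separated molecules at ωB97X-D/def2-SVP//B3LYP-D3(BJ)/def2-SVP in the gas phase was 0.8 kcal/mol too high, which counts as a hit.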